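The groups at the reacting atoms can be read straight off the drawing: `Fc1ccc([C:9]#[N+:7][O-:2])cc1.Br[C:8]#[CH:6]>>Fc1ccc(-[c:9]2[n:7][o:2][cH:6][c:8]2Br)cc1`. The step drawn here, read from left to right, is a 1,3-dipolar cycloaddition of a nitrile oxide to an alkyne.

On the left stands the nitrile oxide `[O-:2][N+:7]#[C:9]c1ccc(F)cc1`, a chain of three atoms, C9, N7 and O2. C9 carries a phenyl ring with a fluorine para to it and is triple-bonded to N7. N7 carries the formal plus charge, and O2, singly bonded to N7, carries the formal minus charge. Its partner is the alkyne `[CH:6]#[C:8]Br`, a two-carbon molecule with C8 and C6 joined by a triple bond. C8 carries the bromine, and C6 carries a hydrogen. On the right stands one neutral molecule, `Fc1ccc(-[c:9]2[n:7][o:2][cH:6][c:8]2Br)cc1`, with a five-membered ring that runs C9, N7, O2, C6, C8 and back to C9. Two bonds are new on the product side: C9-C8 joins the aryl-bearing carbon to the bromine-bearing carbon, and O2-C6 joins the oxygen to the hydrogen-bearing carbon. No pair of atoms bonded on the left comes apart on the right.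

Only the level of the energy changes: the geometries are those of B3LYP-D3(BJ)/def2-SVP; reaction energies are differences between the separate, relaxed molecules of the two sides; the comparison is of electronic energies in the gas phase. At B3LYP-D3(BJ)/def2-SVP this step's reaction energy is -82.7 kcal/mol; at B3LYP-D3(BJ)/def2-TZVP it is -77.3 kcal/mol; that is a shift of +5.4 kcal/mol. For this class (231 counted steps), the median shift is +6.5 kcal/mol, with eight of ten between +5.4 kcal/mol and +7.7 kcal/mol; among those counted, this step lies at the lower end of that span. Given a further step of the class, add 6.5 kcal/mol to its reaction energy at B3LYP-D3(BJ)/def2-SVP to estimate the one at B3LYP-D3(BJ)/def2-TZVP, allowing 1.2 kcal/mol (how far the span above reaches from its median); the margin tells how well the one level can stand in for the other in this class, not how accurate either is. Applied to this step, the rule turns -82.7 kcal/mol into -76.2 kcal/mol (plus 6.5 kcal/mol); the value computed at B3LYP-D3(BJ)/def2-TZVP is -77.3 kcal/mol, 1.1 kcal/mol away, inside the margin.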